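Look at the chain of three nitrogens in `CC/[N:2]=[N+:4](\C)[N-:9]C(C)=O` and ask what each one carries. N2, at one end, bears an ethyl group and no formal charge. N4, in the middle, bears a methyl group and the formal positive charge, and a double bond joins it to N2. N9, at the other end, bears the formal negative charge and an acetyl group, whose carbonyl carbon is bonded directly to it. And the other molecule? In `[CH:5]#[CH:8]`, a triple bond joins C5 and C8, and each carbon carries one hydrogen and no other group.

Now put the two side by side: `CC/[N:2]=[N+:4](\C)[N-:9]C(C)=O.[CH:5]#[CH:8]>>CC[N:2]1[N:4](C)[N:9](C(C)=O)[CH:8]=[CH:5]1`.

What has to happen? Walk around the product and you pass N2, N4, N9, C8 and C5, then arrive back at N2: a five-membered ring. Which new bonds close it? Two of them: N2-C5 forms at the end of the chain with the ethyl group, and N9-C8 forms at the end with the acetyl group. What about the bonds already there? N2-N4 drops to a single bond. C5-C8, a triple bond in the alkyne, is a double bond in the product. The ethyl, methyl and acetyl groups stay on their nitrogens. Now count the formal charges: the product has none, as the plus on N4 and the minus on N9 are both gone. All four bond changes belong to the same step, with one saddle point between the two sides. How high is the barrier to it?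

Energies are electronic, at B3LYP-D3(BJ)/def2-SVP; the barrier is counted from the complex of the two partners; each number in a solvent rests on single points at the gas-phase geometries and is set against the gas phase; 0.5 kcal/mol or less counts as about the same. For this step the calculation finds a barrier of 15.7 kcal/mol in the gas phase. The conductor-like model raises the barrier by 0.7 kcal/mol in acetonitrile and raises it by 0.4 kcal/mol in toluene: the second counts as about the same as in the gas phase. SMD raises the barrier by 0.1 kcal/mol in acetonitrile and leaves it unchanged to the tenth of a kcal/mol in toluene: both count as about the same as in the gas phase. For acetonitrile SMD leaves the barrier 0.6 kcal/mol below the conductor-like model's, the larger of the two gaps between the models. Charges are IAO charges. The labelled atoms are N2, N4 and N9 of the chain and C5 and C8 of the alkyne, and at them N2-C5 and N9-C8 form, N2-N4 drops to a single bond, and the triple bond C5-C8 becomes a double bond. Signs aside, the labelled atoms bear 0.27 e less charge at the transition state than at the reactant end of the path. Of every 100 steps computed alike whose labelled atoms bear over 0.10 e less charge, signs aside, at the transition state, acetonitrile in the conductor-like model lowers the barrier in 30, leaves it about the same in 35 and raises it in 35: this step is one of the 35 with the higher barrier; in SMD acetonitrile leaves this step's barrier about the same.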